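The forecaster thought first of a concerted cycloaddition, with a three-atom dipole closing onto a two-carbon unit in a single step. Let us put the molecules on the board: partner A is `C/[N+:4]([O-:1])=[N:7]/C(C)(C)C`, which bears O1, N4 and N7, and partner B is `[CH2:5]=[CH2:2]`, which bears C2 and C5. N4 carries the methyl group, a formal positive charge and O1, which carries a formal negative charge. N7 is doubly bonded to N4 and carries the tert-butyl group. N7-C5 and O1-C2 must form, so a five-membered ring closes. In that ring, N7-N4 and C5-C2 each drop to a single bond.

How high should the climb be? The forecaster judged this unit a poor dipole. It reasoned that the nitrogen end should be less polarizable and less willing to give up its double bond. The forecaster reasoned that the new ring should gain less from its sigma bonds, with a weak nitrogen-nitrogen bond and a weak nitrogen-oxygen bond in it. The forecaster argued that partner B should bring neither a donor nor an acceptor to lower the frontier orbital gap. The forecaster expected the tert-butyl group on N7 to offer no electronic help and to stand in the way of N7-C5. It reasoned that each of these points should push the barrier up.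

What about the geometry? The forecaster expected the two new bonds to differ at the transition state. It reasoned that the oxygen end should be the more nucleophilic terminus because it carries the charge, and that O1-C2 should be the more advanced bond. It expected N7-C5 to lag at the less reactive nitrogen end and stay the longer of the two. From the energy of the reaction and its barrier, the forecaster judged that the transition state should be central, with both forming bonds still stretched beyond their final lengths and the pi bond of partner B partly broken.

Let us turn to the calculation. The path runs in one stage, and the saddle point has a single imaginary frequency of 467i cm-1. The reacting atoms form a ring of five atoms there.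

We start with the bond at nitrogen, which settles at N7-C5 at 1.47 Å at the product end of the path, and the saddle point has N7-C5 at 2.08 Å at the transition state. The forecast of 2.25 Å for N7-C5 was 0.17 Å too long.

On the oxygen side, the path ends with O1-C2 at 1.43 Å at the product end of the path, and the optimised structure has O1-C2 at 2.02 Å at the transition state. The forecast of 2.05 Å for O1-C2 was 0.03 Å too long, which counts as a hit.

Now we look at the bonding in this structure. The charges are IAO charges and the bond orders are of Wiberg's kind, in the IAO basis, at B3LYP-D3(BJ)/def2-SVP. The bond order of N7-C5 at the transition state, 0.44, and that of O1-C2, 0.42, are about the same. The bonds of the starting molecules stand at a bond order of 1.31 for N7-N4 at the transition state, a bond order of 1.49 for C5-C2 and a bond order of 1.21 for N4-O1. N7-C5 and O1-C2 are about equally far along at the transition state, with a synchronicity of 0.98 at the transition state. On average the two forming bonds stand at 44% of their change in bond order at the transition state. As for the look of this structure, the blind forecast that the transition state would be central holds: the saddle point is central.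

Turning to the frontier orbitals of the two partners, the gap from the HOMO of partner B to the LUMO of partner A at B3LYP-D3(BJ)/def2-SVP, 6.4 eV, is smaller than the gap from the HOMO of partner A to the LUMO of partner B at B3LYP-D3(BJ)/def2-SVP, 7.2 eV.

That leaves the energies. Unless something else is named, an energy here is an electronic energy at ωB97M-V/def2-TZVP on geometries from B3LYP-D3(BJ)/def2-SVP in the gas phase, and a barrier is counted from the separated molecules. For the overall change the calculation has a reaction energy of -19.5 kcal/mol in electronic energy between the separate, relaxed molecules of the two sides at ωB97M-V/def2-TZVP//B3LYP-D3(BJ)/def2-SVP in the gas phase.

Next we split the climb into what each partner pays and what the two get back from each other. The 29.3 kcal/mol of electronic energy to distort partner A, the 9.0 kcal/mol of electronic energy to distort partner B and the electronic interaction energy of -15.8 kcal/mol between them add up to the barrier of 22.5 kcal/mol in electronic energy above the separated molecules at B3LYP-D3(BJ)/def2-SVP in the gas phase. The electronic distortion energy of partner B at B3LYP-D3(BJ)/def2-SVP in the gas phase, 9.0 kcal/mol, is smaller than that of partner A, 29.3 kcal/mol.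

Our final figure for the climb is a 27.7 kcal/mol barrier in electronic energy above the separated molecules at ωB97M-V/def2-TZVP//B3LYP-D3(BJ)/def2-SVP in the gas phase. The blind forecast of 24.0 kcal/mol for the barrier in electronic energy above the separated molecules at ωB97M-V/def2-TZVP//B3LYP-D3(BJ)/def2-SVP in the gas phase was 3.7 kcal/mol too low.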